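The first look goes to the five-membered ring on the left of `O=[c:4]1[o:9][c:2](-c2ccccc2F)[n:3][n:1]1C1CC1>>O=[C:4]=[O:9].Fc1ccccc1[C:2]#[N+:3][N-:1]C1CC1`. The forecaster reasoned that this ring would split into two fragments by breaking two ring bonds at once. As drawn, from left to right, this step is a loss of carbon dioxide from a 1,3,4-oxadiazol-2(3H)-one to a nitrile imine. Going round the ring, the atoms run N1, N3, C2, O9 and C4. C2 carries the fluorophenyl group, N1 carries the cyclopropyl group, and C4 is the carbonyl carbon, joined to both O9 and N1. Two ring bonds must break to reach the products, C2-O9 and N1-C4. C4 and O9 stay bonded to each other and leave as carbon dioxide. C2 keeps its bond to N3 and N1 keeps its bond to N3, so the three-atom chain remains whole in the nitrile imine.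

The forecaster thought the step would cost a great deal of energy because a stable ring with an amide-type linkage would be traded for a high-energy dipole. It judged that the very stable carbon dioxide would not repay that trade. It concluded that the barrier should be high and that the transition state should sit late, with both ring bonds stretched. The two breaking bonds were not expected to behave alike. The forecaster pictured C2 as the nitrile-like end of the dipole. It reasoned that C2-O9 would be the bond to form earliest if the fragments were to recombine, and that it would lag in the direction drawn. It expected N1-C4 to be assisted by the lone pair on N1 as that nitrogen developed into the end of the dipole. It also expected help from C4 straightening toward linear carbon dioxide. The forecaster concluded that N1-C4 would be clearly more stretched than C2-O9 at the transition state.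

The account of the calculation begins with the energies. What follows is electronic energy at ωB97M-V/def2-TZVP on geometries from B3LYP-D3(BJ)/def2-SVP in the gas phase, with each barrier counted from the minimum at the reactant end of the path, wherever nothing else is named. The balance of the step stands at a reaction energy that comes to 46.1 kcal/mol in electronic energy between the minima at the two ends of the path at ωB97M-V/def2-TZVP//B3LYP-D3(BJ)/def2-SVP in the gas phase. The climb comes out as a barrier that comes to 59.9 kcal/mol in electronic energy above the minimum at the reactant end of the path at ωB97M-V/def2-TZVP//B3LYP-D3(BJ)/def2-SVP in the gas phase. The blind forecast of 39.0 kcal/mol for the barrier in electronic energy above the minimum at the reactant end of the path at ωB97M-V/def2-TZVP//B3LYP-D3(BJ)/def2-SVP in the gas phase proved 20.9 kcal/mol too low.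

The geometry comes next, starting from the intact ring, where the optimised structure has C2-O9 at 1.37 Å at the reactant end of the path and N1-C4 at 1.37 Å. On the oxygen side of the ring, the saddle point shows C2-O9 at 2.46 Å at the transition state. The forecast of 1.88 Å for C2-O9 proved 0.58 Å too short. On the nitrogen side, the same structure has N1-C4 at 1.68 Å. The forecast of 2.12 Å for N1-C4 proved 0.44 Å too long.

The next measure needs a definition: by bond order is meant the Wiberg bond order in the IAO basis, by charge the IAO charge, at B3LYP-D3(BJ)/def2-SVP. The two breaking bonds stand at a C2-O9 bond order of 0.12 at the transition state and an N1-C4 bond order of 0.60. C2-O9 has made 89% of its change in bond order, and N1-C4 has made 48% of its change in bond order. C2-O9 is further along than N1-C4 at the transition state. The two breaking bonds have made 69% of their change in bond order on average at the transition state, with a synchronicity of 0.70 at the transition state. Among the bonds that remain, the computed structure has a C2-N3 bond order of 2.19 at the transition state, an N3-N1 bond order of 1.28 and a C4-O9 bond order of 1.58. For O9 the charges are a charge of -0.31 e on O9 at the reactant end of the path and a charge of -0.52 e on O9 at the transition state. For C4 they are a charge of 0.53 e on C4 at the reactant end of the path and a charge of 0.58 e on C4 at the transition state.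

Now the course of the path. Along the path C2-O9 changes before N1-C4. The path has a single stage. That leaves the position of the saddle point along the path. The blind forecast that the transition state would be late holds: the transition state is late.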